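How high is the barrier for `CO[C@H:9]1[C:3](=O)[CH:6]=[C:2]1OC(C)(C)C>>CO/[CH:9]=[C:2](\OC(C)(C)C)[CH:6]=[C:3]=O`, and what does its transition state look like?

The forecaster thought at once of a ring that would open at the single bond between the carbonyl carbon C3 and the saturated carbon C9. Let us read both sides of the arrow slowly, so that you can follow that thought. The reactant holds a four-membered ring. Its corners are C9, C3, C6 and C2. C3 carries the carbonyl oxygen, C9 carries a hydrogen and the methoxy group, C6 carries a hydrogen, and C2 carries the tert-butoxy group. C2 and C6 share the ring's double bond. On the right of the arrow the ring is gone. C3-C9 breaks. C3-C6 rises to a double bond, so C3 stands between two double bonds, one to C6 and one to its oxygen. C2-C9 rises to a double bond, and C6-C2 drops to a single bond. Read the product the same way: C9 keeps its hydrogen and its methoxy group, C2 keeps the tert-butoxy group, and C6 links C2 to C3.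

As drawn, from left to right, this step is an electrocyclic ring opening of a cyclobutenone to a vinylketene.

Now follow the forecaster toward a barrier. The forecaster reasoned that four electrons in motion would call for a conrotatory twist about the breaking bond. The methoxy group on C9 should turn outward, since a lone-pair donor turned inward would repel the oxygen end of the developing ketene. The forecaster argued that an outward turn would stabilise the transition state by feeding electron density into the breaking sigma bond. The forecaster reasoned that the tert-butoxy group on C2 would conjugate with the forming diene as a donor. The forecaster concluded that these two donors would bring the barrier down, and it reasoned its way to a single figure on that footing. At the transition state the breaking bond should be stretched past a normal single bond, but the ring should not yet be open. Considerable twisting should already be in place. The forecaster judged that this stretch would put the transition state roughly midway between the closed ring and the open vinylketene, so it expected a central transition state.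

Keep those expectations in mind as we turn to the calculation, and let us take one thing at a time. The breaking bond comes first. In the optimised structures the path runs from a C3-C9 distance of 1.58 Å at the reactant end of the path to a C3-C9 distance of 2.15 Å at the transition state. The forecast of 2.15 Å for C3-C9 is exactly the calculated value and counts as a hit.

Next comes the height of the climb, and the conventions need saying here. The level is ωB97M-V/def2-TZVP//B3LYP-D3(BJ)/def2-SVP in the gas phase and the energies are given in electronic energy, unless something else is named; a barrier is counted from the minimum at the reactant end of the path. Does the surrounding medium matter for this climb? Going from the gas phase to the SMD (solvation model based on density) continuum model of acetonitrile at B3LYP-D3(BJ)/def2-SVP, in electronic energy, moves the barrier, counted from the reactant at its lowest located minimum, by 0.6 kcal/mol, which counts as about the same. Likewise, going from the gas phase to the SMD (solvation model based on density) continuum model of toluene at B3LYP-D3(BJ)/def2-SVP, in electronic energy, moves the barrier, counted from the reactant at its lowest located minimum, by 0.7 kcal/mol, which counts as about the same. The other question is how much the method matters. On the geometries optimised at B3LYP-D3(BJ)/def2-SVP, the saddle point's and those of the minima on both sides, the barrier in electronic energy above the minimum at the reactant end of the path in the gas phase comes to 21.7 kcal/mol at B3LYP-D3(BJ)/def2-SVP, 21.4 kcal/mol at B3LYP-D3(BJ)/def2-TZVP, 26.2 kcal/mol at M06-2X/6-311+G(d,p), 27.3 kcal/mol at ωB97X-D/def2-SVP and 26.9 kcal/mol at ωB97M-V/def2-TZVP. The blind forecast of 26.0 kcal/mol for the barrier in electronic energy above the minimum at the reactant end of the path at ωB97M-V/def2-TZVP//B3LYP-D3(BJ)/def2-SVP in the gas phase lies 0.9 kcal/mol under the calculated value and counts as a hit.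

For the whole step from ring to open chain, the calculation has a reaction energy of 9.3 kcal/mol in electronic energy between the minima at the two ends of the path at ωB97M-V/def2-TZVP//B3LYP-D3(BJ)/def2-SVP in the gas phase.

What does the structure at the saddle point look like? The charges are IAO charges and the bond orders are of Wiberg's kind, in the IAO basis, at B3LYP-D3(BJ)/def2-SVP. The path has a single stage. The breaking bond is the place to begin, with a C3-C9 bond order of 0.37 at the transition state. C3-C9 stands at 61% of its change in bond order. The other three bonds that change stand at a C3-C6 bond order of 1.39, a C2-C9 bond order of 1.26 and a C6-C2 bond order of 1.26. Then the charges at the two ends of the breaking bond. The carbonyl end has 0.34 e on C3 at the reactant end of the path and 0.36 e on C3 at the transition state. The methoxy-bearing end has 0.03 e on C9 at the reactant end of the path and -0.04 e on C9 at the transition state. That leaves the position of the saddle point along the path. The blind forecast that the transition state would be central does not hold: the transition state is late.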